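The groups on the reacting atoms can be read from the reaction as drawn: `C[c:11]1[n:6][cH:2][cH:5][n:1][n:7]1.CS[C:3](C)=[CH2:9]>>CS[C@@:3]1(C)[C@@H:5]2[CH:2]=[N:6][C@@:11](C)([N:7]=[N:1]2)[CH2:9]1`.

As drawn, from left to right, this step is a Diels-Alder reaction of an azine with an alkene.

What is the azine? It is a six-membered ring of three nitrogen atoms and three carbon atoms. N1 and N7 are neighbours, while N6 stands between C11 and C2. C11 carries a methyl group, and C2 and C5 each carry one hydrogen. The azine reacts at C11 and C5, which face each other across the ring: C11 has N6 and N7 as neighbours, and C5 has N1 and C2.

What is the alkene? Its two carbons, C9 and C3, are joined by a double bond. C9 is a methylene end with two hydrogens and no other group. C3 carries a methyl group and a methylthio group, so a sulfur atom is bonded directly to this reacting carbon.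

Which bonds form? Two do. C11-C9 joins the methyl-bearing ring carbon to the methylene end. C5-C3 joins the ring carbon with its hydrogen to the alkene carbon with the methylthio group.

Which bonds change order? In the alkene, C9-C3 drops to a single bond. In the azine, each of C11-N7, N1-C5, C11-N6 and C2-C5 drops to a single bond. N7-N1 rises to a double bond, and N6-C2 rises to a double bond.

What is new in the product? It is a bicycle with C11 and C5 as bridgeheads, linked by three bridges of two atoms each: N7 and N1, N6 and C2, C9 and C3. C11 now bears its methyl group, N6, N7 and C9. C5 bears its hydrogen, N1, C2 and C3. C3 bears its methyl and methylthio groups, C5 and C9.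

The geometries come from B3LYP-D3(BJ)/def2-SVP; the barriers, electronic energies in the gas phase, count from the separated molecules.

-0.2 kcal/mol: by so much this step's barrier moves from M06-2X/def2-TZVP, 22.9 kcal/mol, to ωB97M-V/def2-TZVP, 22.7 kcal/mol. In its class, 221 steps computed alike, the same change comes to +0.3 kcal/mol in the median and to between -0.1 kcal/mol and +0.6 kcal/mol in eight of ten: this step lies under the lower end of that span. Between M06-2X/def2-TZVP and ωB97M-V/def2-TZVP the class's median move is small, +0.3 kcal/mol: on a next step of this class computed alike it is the allowance that counts: 0.4 kcal/mol around the barrier at M06-2X/def2-TZVP with the median added, as in eight of ten or more of these steps. For this step the sum is 23.2 kcal/mol and the barrier at ωB97M-V/def2-TZVP 22.7 kcal/mol: 0.5 kcal/mol apart, outside the allowance.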